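How high is the barrier for this triazine and this alkyne, and how much does the number change with the level of theory?

Let us begin with the structures as drawn: `c1n[cH:7][n:1][n:3][cH:6]1.C[Si](C)(C)C[C:4]#[CH:9]>>C[Si](C)(C)C[c:4]1[cH:6]cn[cH:7][cH:9]1.[N:3]#[N:1]`. The six-membered ring on the left holds three nitrogens, and two of them, N1 and N3, are bonded to each other. C6 is bonded to N3 and C7 to N1, and each of these two carbons carries a hydrogen. In the alkyne, C9 carries a hydrogen, while C4 carries a methylene group that bears the trimethylsilyl group. Comparing the two sides, C6-C4 and C7-C9 form, while C6-N3 and N1-C7 break. N1 and N3 end up as dinitrogen. Read around the new six-membered ring from C4: C6, an unlabelled carbon, the unlabelled nitrogen, C7, C9. The trimethylsilylmethyl group stays on C4.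

As drawn, from left to right, this step is a Diels-Alder reaction of a triazine or pyridazine with an alkyne in which dinitrogen leaves in the same kinetic step. From the saddle point the path followed at this level leads down to the aromatic ring and N2 and passes the bicyclic adduct's geometry without stopping at a minimum.

Two questions are open now. How high does the saddle point stand above the starting molecules, and how far does that number differ from level to level? The saddle point and the minima on both sides were optimised at B3LYP-D3(BJ)/def2-SVP, and every other level below is a single point on those geometries. Throughout, the level is B3LYP-D3(BJ)/def2-SVP in the gas phase and the energies are given in electronic energy, unless something else is named; a barrier is counted from the separated molecules.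

Take the shifts before the barriers themselves. Begin with the two levels named after the same functional as the geometry's own level.

Set against B3LYP-D3(BJ)/def2-SVP, B3LYP/6-31G(d)//B3LYP-D3(BJ)/def2-SVP raises the barrier, counted from the separated molecules, by 9.2 kcal/mol, both in electronic energy in the gas phase (this shift includes the effect of dropping the dispersion correction). Set against B3LYP-D3(BJ)/def2-SVP, B3LYP-D3(BJ)/def2-TZVP//B3LYP-D3(BJ)/def2-SVP raises the barrier, counted from the separated molecules, by 4.0 kcal/mol, both in electronic energy in the gas phase.

The next level carries a name of its own.

Set against B3LYP-D3(BJ)/def2-SVP, PBE0-D3(BJ)/def2-SVP//B3LYP-D3(BJ)/def2-SVP lowers the barrier, counted from the separated molecules, by 2.8 kcal/mol, both in electronic energy in the gas phase.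

Two levels remain, and they share one name.

Set against B3LYP-D3(BJ)/def2-SVP, ωB97X-D/6-311+G(d,p)//B3LYP-D3(BJ)/def2-SVP raises the barrier, counted from the separated molecules, by 5.4 kcal/mol, both in electronic energy in the gas phase. Set against B3LYP-D3(BJ)/def2-SVP, ωB97X-D/def2-SVP//B3LYP-D3(BJ)/def2-SVP raises the barrier, counted from the separated molecules, by 3.7 kcal/mol, both in electronic energy in the gas phase.

Now the barriers themselves, in the same order of levels, with the geometry's own level at the head. In the calculation, the barrier in electronic energy above the separated molecules in the gas phase, always with the saddle point and the minima on both sides as optimised at B3LYP-D3(BJ)/def2-SVP, comes to 18.2 kcal/mol at B3LYP-D3(BJ)/def2-SVP, 27.4 kcal/mol at B3LYP/6-31G(d), 22.2 kcal/mol at B3LYP-D3(BJ)/def2-TZVP, 15.4 kcal/mol at PBE0-D3(BJ)/def2-SVP, 23.6 kcal/mol at ωB97X-D/6-311+G(d,p) and 21.9 kcal/mol at ωB97X-D/def2-SVP.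

One more question remains: what energy separates the two sides of the drawn reaction, the triazine and alkyne on the left, the pyridine and dinitrogen on the right? The geometry's own level gives a reaction energy of -99.5 kcal/mol in electronic energy between the separate, relaxed molecules of the two sides at B3LYP-D3(BJ)/def2-SVP in the gas phase. Taking the levels in the same order, the calculation gives a reaction energy of -95.2 kcal/mol in electronic energy between the separate, relaxed molecules of the two sides at B3LYP/6-31G(d)//B3LYP-D3(BJ)/def2-SVP in the gas phase and a reaction energy of -98.4 kcal/mol in electronic energy between the separate, relaxed molecules of the two sides at B3LYP-D3(BJ)/def2-TZVP//B3LYP-D3(BJ)/def2-SVP in the gas phase. Next comes a reaction energy of -100.9 kcal/mol in electronic energy between the separate, relaxed molecules of the two sides at PBE0-D3(BJ)/def2-SVP//B3LYP-D3(BJ)/def2-SVP in the gas phase. The remaining two levels give a reaction energy of -100.8 kcal/mol in electronic energy between the separate, relaxed molecules of the two sides at ωB97X-D/6-311+G(d,p)//B3LYP-D3(BJ)/def2-SVP in the gas phase and a reaction energy of -101.5 kcal/mol in electronic energy between the separate, relaxed molecules of the two sides at ωB97X-D/def2-SVP//B3LYP-D3(BJ)/def2-SVP in the gas phase.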